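In `COC(=O)[c:8]1[n:1][n:7][n:2](C(OC)OC)[n:5]1>>COC(=O)[C:8]#[N+:5][N-:2]C(OC)OC.[N:1]#[N:7]` the bonds C8-N1 and N2-N7 have to break, and C8-N5 and N7-N1 stand as triple bonds on the product side. As drawn, from left to right, this step is a loss of dinitrogen from a 2-substituted tetrazole to a nitrile imine. The reactant, `COC(=O)[c:8]1[n:1][n:7][n:2](C(OC)OC)[n:5]1`, is a neutral five-membered ring of one carbon and four nitrogens, with no formal charges as drawn. C8 is the ring carbon: it is bonded to N1 and N5 and carries a methyl ester group through the carbonyl carbon. N2 stands between N7 and N5 and bears a dimethoxymethyl group, whose carbon holds one hydrogen and two methoxy groups. N1 and N7 are neighbours in the ring, and neither bears a substituent. Two molecules stand on the product side. The small one, `[N:1]#[N:7]`, is dinitrogen, built from N1 and N7 alone. The other, `COC(=O)[C:8]#[N+:5][N-:2]C(OC)OC`, is an open chain that runs from the ester carbon through C8, N5 and N2 to the dimethoxymethyl carbon. Every bonded pair of atoms on the product side is already a bonded pair in the ring. In the open chain, N5 carries a formal positive charge and N2 a formal negative charge. The comparison is of electronic energies in the gas phase; both levels are run on one set of geometries, from B3LYP-D3(BJ)/def2-SVP; reaction energies are differences between the separate, relaxed molecules of the two sides. The reaction energy of this step is 17.8 kcal/mol at M06-2X/def2-TZVP, 21.3 kcal/mol at ωB97M-V/def2-TZVP, a shift of +3.5 kcal/mol. Over 274 counted steps of this class, the shift has a median of +3.6 kcal/mol, eight of ten from +3.0 kcal/mol to +5.4 kcal/mol; this step is among those counted and lies inside that span. For a further step of this class, its reaction energy at M06-2X/def2-TZVP plus 3.6 kcal/mol stands for the one at ωB97M-V/def2-TZVP, give or take 1.8 kcal/mol, as far as that span reaches from the median; the margin tells how well the one level can stand in for the other in this class, not how accurate either is. Worked on this step, 17.8 kcal/mol plus 3.6 kcal/mol makes 21.4 kcal/mol; at ωB97M-V/def2-TZVP the calculation gives 21.3 kcal/mol, 0.1 kcal/mol away, inside the margin.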